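The forecaster saw only the drawn structures, the list of bonds that change, the level and the medium; no energy and no geometry from the calculation lay before it. The reaction is `NC=[C:1]=[CH:2][NH2:9]>>N/C=[CH:1]\[C-:2]=[NH2+:9]`. As drawn, the reactant `NC=[C:1]=[CH:2][NH2:9]` is an allene with an amino group at each terminus. H2 sits on C2, the terminal carbon that also bears N9, and C1 is the central carbon of the cumulated unit. In the step C2-H2 breaks and C1-H2 forms. In the product `N/C=[CH:1]\[C-:2]=[NH2+:9]` C1 carries the former H2, while C2 is drawn with a formal negative charge next to a positively charged N9.

The forecaster reasoned that the product is an amino-substituted carbene, written in its charge-separated form. It reasoned that a lone pair on the neighbouring nitrogen would stabilise the carbene carbon, and that this alone would make the step conceivable. The barrier should nevertheless be high, the forecaster argued, because a hydrogen sliding along a carbon-carbon bond would pass through a three-centre arrangement in which it would be bonded well to neither carbon. On the position of the saddle point, the forecaster reasoned from the reverse direction: hydrogen shifts that start from a carbene were thought to have early transition states. Seen from the allene side the transition state should therefore be late, with the hydrogen expected closer to the carbon that receives it than to the carbon that gives it up. The forming bond was accordingly expected to be the shorter of the two, and the breaking bond was expected to be somewhat longer.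

The geometry comes first. At the saddle point C1, C2 and H2 form a three-membered ring, and N9 lies outside it. The starting value for the bond that breaks is C2-H2 at 1.10 Å at the reactant end of the path. The optimised saddle point has C1-H2 at 1.34 Å at the transition state. The forecast of 1.30 Å for C1-H2 came out 0.04 Å too short, which counts as a hit. Its partner in the ring is C2-H2 at 1.31 Å. For this second distance, the forecast of 1.38 Å for C2-H2 came out 0.07 Å too long, which counts as a hit.

Bond orders say how far the change has gone, and a convention is needed for them: the charges are IAO charges and the bond orders are of Wiberg's kind, in the IAO basis, at B3LYP-D3(BJ)/def2-SVP. By that count, C1-H2 has covered 46% of the way to its product bond order at the transition state, and C2-H2 has covered 52% of the way to its product bond order. Over both bonds, the two forming and breaking bonds have made 49% of their change in bond order on average. As to where the saddle point lies on the path, the blind forecast that the transition state would be late does not hold: the transition state is central.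

The height remains. For the energies, barriers are counted from the minimum at the reactant end of the path; unless something else is named they are given in electronic energy, in the gas phase, at ωB97M-V/def2-TZVP//B3LYP-D3(BJ)/def2-SVP. With the geometries kept fixed, the barrier in electronic energy above the minimum at the reactant end of the path in the gas phase, always with the saddle point and the minima on both sides as optimised at B3LYP-D3(BJ)/def2-SVP, comes to 55.7 kcal/mol at B3LYP-D3(BJ)/def2-SVP, 56.5 kcal/mol at M06-2X/def2-TZVP and 55.7 kcal/mol at ωB97M-V/def2-TZVP. On the height of the climb: the blind forecast of 52.0 kcal/mol for the barrier in electronic energy above the minimum at the reactant end of the path at ωB97M-V/def2-TZVP//B3LYP-D3(BJ)/def2-SVP in the gas phase came out 3.7 kcal/mol too low.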